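`C[C@@H:1]1[O:2][C:8](=O)[CH2:9][CH:6]=[C:4]1c1cccc(C#N)c1`

C1 carries a methyl group and one hydrogen, and it is bonded to the ring oxygen O2 and to C4. C4 bears an aryl ring with a cyano group in the meta position, and a double bond joins it to C6. C8 is the carbonyl carbon of the ester group, bonded to O2 and to the methylene carbon C9, and C9 is in turn bonded to C6. The reactant thus holds one six-membered ring with an ester group inside it. The reaction as drawn is `C[C@@H:1]1[O:2][C:8](=O)[CH2:9][CH:6]=[C:4]1c1cccc(C#N)c1>>C/[CH:1]=[C:4](/c1cccc(C#N)c1)[CH:6]=[CH2:9].O=[C:8]=[O:2]`. The step drawn here, read from left to right, is a retro-hetero-Diels-Alder loss of carbon dioxide from a 3,6-dihydro-2-pyranone to a diene.

Reading the two sides against each other, C1-O2 breaks and C9-C8 breaks. C4-C1 rises to a double bond and C9-C6 rises to a double bond, while C6-C4 drops to a single bond. O2-C8 rises to a double bond, so C8 leaves with both its oxygens as carbon dioxide.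

From the structures one would expect electrons to move around the ring in a cycle, and the path should then run in one stage. The forecaster reasoned that the aryl group on C4 would stabilise partial positive character at C1 once C1-O2 stretched, which is probably mistaken, as that electron-poor group sits on the middle carbon of the allyl unit and cannot take up the charge by resonance. It reasoned that C1-O2 should be the weaker and more polar of the two ring bonds. The forecaster thought the secondary allylic carbon C1 would favour early lengthening of that bond, and that C9-C8 would lag. The forecaster reasoned that the barrier would come from breaking two sigma bonds and from giving up the ester group. The forecaster judged that both bonds would be stretched at the saddle point and the diene largely formed, so the transition state should be late.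

The path itself can now be followed from the reactant end. Unless something else is named, an energy here is an electronic energy at B3LYP-D3(BJ)/def2-SVP in the gas phase, and a barrier is counted from the minimum at the reactant end of the path. Charges are IAO charges and bond orders are Wiberg bond orders in the IAO basis. The two ring bonds to watch are C9-C8 and C1-O2, and on the computed path at 26% of the stretch of the path in which the bonds change the electronic energy at B3LYP-D3(BJ)/def2-SVP in the gas phase is 31.5 kcal/mol above the minimum at the reactant end of the path, with C9-C8 at 1.58 Å (bond order 0.88), C1-O2 at 1.90 Å (0.65).

Where does the transition state lie? The transition state comes at 55% of the stretch of the path in which the bonds change. The blind forecast that the transition state would be late does not hold: judged by how far the bond changes have come, the transition state is central.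

How high is that saddle point? The calculation puts the climb at a barrier in electronic energy above the minimum at the reactant end of the path at B3LYP-D3(BJ)/def2-SVP in the gas phase that comes to 44.5 kcal/mol. Beside it stands a barrier in electronic energy above the minimum at the reactant end of the path at ωB97M-V/def2-TZVP//B3LYP-D3(BJ)/def2-SVP in the gas phase that comes to 50.4 kcal/mol. The blind forecast of 40.0 kcal/mol for the barrier in electronic energy above the minimum at the reactant end of the path at B3LYP-D3(BJ)/def2-SVP in the gas phase was 4.5 kcal/mol too low.

Do C1-O2 and C9-C8 change together or one after the other? C1-O2 reaches half of its change at 42% of the stretch of the path in which the bonds change, and C9-C8 reaches half of its change at 60% of that stretch. At the transition state, C1-O2 is further along than C9-C8. On the sequence, the blind forecast that C1-O2 would change before C9-C8 along the path holds: along the path C9-C8 lags behind C1-O2.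

The profile as a whole comes next. The forecast that the path would run in one stage holds: the path has a single stage.

On the computed path, C9-C8 and C1-O2 are then the bonds to read again: at 98% of the stretch of the path in which the bonds change the electronic energy at B3LYP-D3(BJ)/def2-SVP in the gas phase is 23.1 kcal/mol above the minimum at the reactant end of the path, with C9-C8 at 2.34 Å (bond order 0.09), C1-O2 at 2.49 Å (0.02). At 98% of that stretch the path is not yet at its end: the energy there lies 21.0 kcal/mol above the minimum at the product end of the path. The calculation gives a reaction energy of 2.1 kcal/mol in electronic energy between the minima at the two ends of the path at B3LYP-D3(BJ)/def2-SVP in the gas phase.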